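A methoxy group and a diazo group share one carbon, and right next to that carbon sits an imine with a methyl group on its nitrogen: `CO[C:4](/[CH:6]=[N:5]/C)=[N+:2]=[N-:1]>>CO[c:4]1[cH:6][n:5](C)[n:1][n:2]1`. The step drawn here, read from left to right, is a ring closure of an alpha-diazoimine to a 1,2,3-triazole.

Take the reactant atom by atom. C4 carries the methoxy group through its oxygen, and it also carries the diazo group, whose inner nitrogen N2 bears a formal plus charge and whose outer nitrogen N1 bears a formal minus charge. The third neighbour of C4 is C6, a carbon with one hydrogen. C6 is double-bonded to N5, and N5 carries the methyl group and has no hydrogen. Read along the chain, the atoms run N1, N2, C4, C6, N5, so both ends of the chain are nitrogens, and the reactant has no ring anywhere.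

The change joins those two ends. N5-N1 is the new bond, and it closes a five-membered ring of two carbons and three nitrogens. C6-C4 gains double-bond character, and N5-C6 and N2-C4 each drop to a single bond. No bond breaks and no atom leaves, so the product has the same atoms as the reactant. What is new in it is the ring itself: N5 now bears C6, N1 and the methyl group, the methoxy group stands on the ring at C4, the hydrogen stands on the ring at C6, and the formal charges of the diazo group are gone.

On geometries from B3LYP-D3(BJ)/def2-SVP throughout: electronic energies in the gas phase, with barriers from the reactant at its lowest located minimum. The barrier of this step: 9.5 kcal/mol at M06-2X/def2-TZVP; 7.8 kcal/mol at ωB97M-V/def2-TZVP; the move, -1.7 kcal/mol. That move has a median of -2.4 kcal/mol in its class (65 steps computed alike) and runs from -3.0 kcal/mol to -1.9 kcal/mol in eight of ten: this step lies over the upper end of that span. The barrier at M06-2X/def2-TZVP with the class's median added came within 0.6 kcal/mol of the barrier at ωB97M-V/def2-TZVP in eight of ten or more of these steps: allow for as much on a next step of the class. For this step the sum did not come within the allowance: 7.1 kcal/mol, 0.7 kcal/mol from its barrier at ωB97M-V/def2-TZVP; with nothing added the two barriers lie 1.7 kcal/mol apart; this step is itself among the 65 steps counted.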